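Let us put the step on the board: `C[C:7](=[S:1])[O:9][c:4]1cccc(-c2cccnc2)c1>>C[C:7]([S:1][c:4]1cccc(-c2cccnc2)c1)=[O:9]`. C4-S1 forms and C4-O9 breaks. As drawn, from left to right, this step is a 1,3 shift of an aryl group from oxygen to sulfur in O-aryl thiono compounds. Now we read the surroundings. C4 is a carbon of a benzene ring, and that ring carries a pyridine ring at the position meta to C4. C7 bears a methyl group and stays attached to both O9 and S1 on each side of the arrow. As drawn, O9-C7 rises to a double bond and C7-S1 drops to a single bond.

So what do we want to know? How stretched are the two bonds at C4 at the transition state, how far has each come, and what happens to the charge on the atoms involved?

Let us take the lengths. On the breaking side we write down a C4-O9 distance of 1.39 Å at the reactant end of the path, then a C4-O9 distance of 1.87 Å at the transition state. On the forming side we write down a C4-S1 distance of 2.29 Å, then a C4-S1 distance of 1.78 Å at the product end of the path.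

To compare progress, we need one convention: the charges are IAO charges and the bond orders are of Wiberg's kind, in the IAO basis, at B3LYP-D3(BJ)/def2-SVP. In the calculation, C4-S1 has made 52% of its change in bond order at the transition state, and C4-O9 has made 55% of its change in bond order. C4-O9 and C4-S1 are about equally far along at the transition state. Where does that place the structure between reactant and product? This is a central transition state. And what of the two bonds at C7? The optimised structure has O9-C7 with a bond order of 1.49 at the transition state and C7-S1 with a bond order of 1.37.

Which atoms give up electrons as the ring moves across? On sulfur we note S1 with a charge of -0.15 e at the reactant end of the path, then S1 with a charge of -0.05 e at the transition state. On oxygen we note O9 with a charge of -0.28 e at the reactant end of the path, then O9 with a charge of -0.35 e at the transition state. For the migrating carbon we note C4 with a charge of 0.20 e at the reactant end of the path, then C4 with a charge of 0.16 e at the transition state.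

What motion carries the molecule over the top? The structure has a single imaginary frequency of 570i cm-1, and C4-O9 makes up 73% of the stretching of the two forming and breaking bonds in the imaginary mode. Does the path pause anywhere on the way? The path runs in one stage.

That leaves the energies. The setting, unless another is named: free energy (low modes after Grimme, 1 atm), ωB97M-V/def2-TZVP//B3LYP-D3(BJ)/def2-SVP, the gas phase, with a barrier measured from the reactant at its lowest located minimum. How high is the climb? The calculation gives a barrier of 41.9 kcal/mol in free energy (low modes after Grimme, 1 atm) above the reactant at its lowest located minimum at ωB97M-V/def2-TZVP//B3LYP-D3(BJ)/def2-SVP in the gas phase. And where does the step end? Computed, it closes with a -13.1 kcal/mol reaction energy in free energy (low modes after Grimme, 1 atm) between the reactant and the product, each at its lowest located minimum at ωB97M-V/def2-TZVP//B3LYP-D3(BJ)/def2-SVP in the gas phase.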